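Two bonds have to be made in `CC(=O)/[CH:9]=[N+:5](/C)[O-:2].CNC(=O)[CH:4]=[CH2:3]>>CNC(=O)[C@H:4]1[O:2][N:5](C)[C@H:9](C(C)=O)[CH2:3]1`: C9-C3 and O2-C4. In the same step C9-N5 drops to a single bond, and C3-C4 drops to a single bond. N5 carries a formal positive charge and O2 a formal negative one on the left; on the right both are neutral. The product holds a ring of five atoms, O2, N5, C9, C3 and C4, with the acetyl group on C9, the methylcarbamoyl group on C4 and a methyl group on N5.

The step drawn here, read from left to right, is a 1,3-dipolar cycloaddition of a nitrone to an alkene.

The transition state is endo, with the methylcarbamoyl group as the reference group, and its reacting atoms form a ring of five atoms.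

What remains open is numerical. How high is the barrier at this one saddle point? Does that number stay put when the kind of energy changes, and when the level changes on the same geometries? And where does the step end?

Every answer needs a frame; here it is the setting, unless another is named: electronic energy, ωB97M-V/def2-TZVP//B3LYP-D3(BJ)/def2-SVP, the gas phase, with a barrier measured from the separated molecules. The calculation finds an 8.2 kcal/mol barrier at ωB97M-V/def2-TZVP//B3LYP-D3(BJ)/def2-SVP in the gas phase, in electronic energy, above the separated molecules.

That figure is the bare electronic energy, and each further kind of energy starts from the same saddle point and the same separated molecules. Zero-point energy is the vibrational energy that a molecule keeps in its lowest vibrational state. With this term the saddle point carries a 9.5 kcal/mol barrier at ωB97M-V/def2-TZVP//B3LYP-D3(BJ)/def2-SVP in the gas phase, in electronic energy with zero-point energy, above the separated molecules. Enthalpy brings an 8.9 kcal/mol barrier at ωB97M-V/def2-TZVP//B3LYP-D3(BJ)/def2-SVP in the gas phase, in enthalpy, above the separated molecules.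

Free energy comes next, with two treatments of the low modes and two standard states. The harmonic treatment yields a 22.7 kcal/mol barrier at ωB97M-V/def2-TZVP//B3LYP-D3(BJ)/def2-SVP in the gas phase, in free energy (harmonic, 1 atm), above the separated molecules. Its counterpart in the other standard state is a 20.8 kcal/mol barrier at ωB97M-V/def2-TZVP//B3LYP-D3(BJ)/def2-SVP in the gas phase, in free energy (harmonic, 1 M), above the separated molecules. The other treatment of the low modes yields a 23.4 kcal/mol barrier at ωB97M-V/def2-TZVP//B3LYP-D3(BJ)/def2-SVP in the gas phase, in free energy (low modes after Grimme, 1 atm), above the separated molecules. In the other standard state, this treatment yields a 21.5 kcal/mol barrier at ωB97M-V/def2-TZVP//B3LYP-D3(BJ)/def2-SVP in the gas phase, in free energy (low modes after Grimme, 1 M), above the separated molecules.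

The second question leaves the structures untouched and changes only the method applied to them. On the geometries optimised at B3LYP-D3(BJ)/def2-SVP, the saddle point's and those of the minima on both sides, the barrier in electronic energy above the separated molecules in the gas phase comes to 3.0 kcal/mol at B3LYP-D3(BJ)/def2-SVP, 3.0 kcal/mol at B3LYP-D3(BJ)/6-31G(d), 7.0 kcal/mol at M06-2X/6-311+G(d,p) and 8.2 kcal/mol at ωB97M-V/def2-TZVP. Taking one pair at a time, from B3LYP-D3(BJ)/def2-SVP to B3LYP-D3(BJ)/6-31G(d)//B3LYP-D3(BJ)/def2-SVP the barrier, counted from the separated molecules, moves by 0.0 kcal/mol: the two values count as about the same; both barriers are in electronic energy in the gas phase. For the second pair, from B3LYP-D3(BJ)/def2-SVP to M06-2X/6-311+G(d,p)//B3LYP-D3(BJ)/def2-SVP the barrier, counted from the separated molecules, rises by 4.0 kcal/mol; both barriers are in electronic energy in the gas phase.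

Where does the path lead? It ends in the five-membered ring drawn on the right. The step has a reaction energy of -17.8 kcal/mol at B3LYP-D3(BJ)/def2-SVP in the gas phase, in electronic energy, between the minima at the two ends of the path. The calculation gives a reaction energy of -26.3 kcal/mol at ωB97M-V/def2-TZVP//B3LYP-D3(BJ)/def2-SVP in the gas phase, in electronic energy, between the minima at the two ends of the path.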